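Start with the three nitrogens in a row in `CN(C)C(=O)[N-:8]/[N+:4](C)=[N:5]/C`. N5 carries a methyl group and is double-bonded to N4. N4, the middle nitrogen, carries a second methyl group and the formal plus charge. N8 carries the formal minus charge, and right next to it stands a carbonyl group that in turn bears a dimethylamino group. The other reactant, `C[C:3]#[CH:9]`, is a terminal alkyne: C3 carries a methyl group and C9 carries a hydrogen. So on one side there is a chain of three nitrogens with a plus in the middle and a minus at one end, and on the other a triple bond with two different ends.

The change as drawn is `CN(C)C(=O)[N-:8]/[N+:4](C)=[N:5]/C.C[C:3]#[CH:9]>>CN(C)C(=O)[N:8]1[N:4](C)[N:5](C)[C:3](C)=[CH:9]1`. Reading the two sides against each other, each end of the nitrogen chain picks up one alkyne carbon. N5-C3 forms and N8-C9 forms, so two new bonds close a ring. The nitrogen with the methyl group meets the alkyne carbon with the methyl group, and the nitrogen with the carbonyl group meets the carbon with the hydrogen. N5-N4 drops to a single bond. C3-C9 drops to a double bond, the one double bond in the new ring. The drawn product is a ring of five atoms, N8, N4, N5, C3 and C9, with three nitrogens in a row and two carbons, and the formal charges of the chain are gone. At the saddle point the reacting atoms form a ring of five atoms. How high is that pass?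

Energies are electronic, at B3LYP-D3(BJ)/def2-SVP; the barrier is counted from the complex of the two partners; each number in a solvent rests on single points at the gas-phase geometries and is set against the gas phase; 0.5 kcal/mol or less counts as about the same. For this step the calculation finds a barrier of 19.9 kcal/mol in the gas phase. The carbonyl group on N8 and the dimethylamino group beyond it stay as drawn on both sides. The conductor-like model raises the barrier by 1.2 kcal/mol in acetonitrile and raises it by 0.7 kcal/mol in toluene. C3 keeps its methyl group and C9 keeps its hydrogen from reactant to product. SMD raises the barrier by 0.8 kcal/mol in acetonitrile and raises it by 0.2 kcal/mol in toluene: the second counts as about the same as in the gas phase. Which of the two continuum models is used, the conductor-like one or SMD, moves the barrier by no more than 0.5 kcal/mol for either solvent. The charges are IAO charges. The labelled atoms are the three chain nitrogens N4, N5 and N8 and the two alkyne carbons C3 and C9; at them N5-C3 and N8-C9 form, N5-N4 drops to a single bond and C3-C9 drops to a double bond. The labelled atoms bear 0.29 e less charge, whatever its sign, at the transition state than at the reactant end of the path. Take 100 steps computed alike whose labelled atoms bear over 0.10 e less charge, signs aside, at the transition state: acetonitrile in the conductor-like model lowers the barrier in 31 of them, leaves it about the same in 35 and raises it in 34; this step is among the 34 with the higher barrier; in SMD acetonitrile raises this step's barrier.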